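Consider the reactant end of the path, where every bond of the sultine `O=[S@:6]1[O:1][CH2:2][CH:4]=[CH:5][C@H:9]1Cc1ccccc1` is still in place. The molecule is a six-membered ring of S6, O1, C2, C4, C5 and C9. S6 carries a further oxygen by a double bond and is joined to O1 and to C9; C2 is a methylene group between O1 and C4; C4 and C5 share the one carbon-carbon double bond of the ring; C9 carries a benzyl group.

The reaction as drawn is `O=[S@:6]1[O:1][CH2:2][CH:4]=[CH:5][C@H:9]1Cc1ccccc1>>O=[S:6]=[O:1].c1ccc(C/[CH:9]=[CH:5]/[CH:4]=[CH2:2])cc1`. The step drawn here, read from left to right, is a retro-hetero-Diels-Alder loss of sulfur dioxide from a sultine to a diene.

Reading the two sides against each other, C9-S6 and C2-O1 break, and the ring is lost. The right-hand side holds two molecules, sulfur dioxide `O=[S:6]=[O:1]` and the diene `[CH2:2]=[CH:4]/[CH:5]=[CH:9]/Cc1ccccc1`, a chain of the four carbons C2, C4, C5 and C9. The benzyl group stays on C9 on both sides of the arrow. As drawn on the right, C9-C5 rises to a double bond, C4-C2 rises to a double bond, C5-C4 drops to a single bond and O1-S6 rises to a double bond.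

Energies and bond orders now enter the discussion. Unless something else is named, an energy here is an electronic energy at B3LYP-D3(BJ)/def2-SVP in the gas phase, and a barrier is counted from the minimum at the reactant end of the path. Further, by bond order is meant the Wiberg bond order in the IAO basis, by charge the IAO charge.

The atoms to read along the path are C9 with S6, and C2 with O1. 1% into the stretch of the path in which the bonds change, the electronic energy at B3LYP-D3(BJ)/def2-SVP in the gas phase stands at 5.3 kcal/mol above the minimum at the reactant end of the path; C9-S6 is 1.92 Å long (bond order 0.76), C2-O1 is 1.45 Å long (0.92). The path has a single stage.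

Where on the stretch does the transition state lie? The transition state comes at 49% of the stretch of the path in which the bonds change. How far have the two breaking bonds come in bond order at that saddle point? The two breaking bonds have made 55% of their change in bond order at the transition state, on average: by that measure (under 40% early, over 60% late) it is central; where it lies on the way, in per cent of the stretch, is another measure. The reacting atoms form a ring of six atoms at the transition state, and the shape is endo.

How high does the saddle point stand? The calculation gives a 21.8 kcal/mol barrier in electronic energy above the minimum at the reactant end of the path at B3LYP-D3(BJ)/def2-SVP in the gas phase. Beside it stands a 26.6 kcal/mol barrier in electronic energy above the minimum at the reactant end of the path at ωB97M-V/def2-TZVP//B3LYP-D3(BJ)/def2-SVP in the gas phase.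

The same four atoms, C9, S6, C2 and O1, are the ones to read again. 50% into the stretch of the path in which the bonds change, the electronic energy at B3LYP-D3(BJ)/def2-SVP in the gas phase stands at 21.8 kcal/mol above the minimum at the reactant end of the path; C9-S6 is 2.32 Å long (bond order 0.37), C2-O1 is 1.94 Å long (0.41). At 50% of that stretch the path is not yet at its end: the energy there lies 13.1 kcal/mol above the minimum at the product end of the path. The calculation assigns the step a reaction energy of 8.7 kcal/mol in electronic energy between the minima at the two ends of the path at B3LYP-D3(BJ)/def2-SVP in the gas phase.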